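Which bonds have to be made and broken in `CO/[C:7]([CH:8]=[CH2:1])=[CH:4]\COC/[CH:9]=[CH:3]/OC>>CO[C:7]1=[CH:8][CH2:1][C@@H:3](OC)[C@@H:9]2COC[C@@H:4]12`? Two bonds form: C1-C3 and C4-C9. No bond breaks outright, but three double bonds give way. C7-C4 drops to a single bond, C1-C8 drops to a single bond, and C3-C9 drops to a single bond. What about C8-C7? It rises to a double bond, the one double bond of the product.

Where do you find these atoms in the open chain? Start at C1, the methylene end. It is doubly bonded to C8, C8 is singly bonded to C7, and C7 is doubly bonded to C4. C1, C8, C7 and C4 make up a diene, and C7 carries a methoxy group. Now walk along the chain from C4: a methylene, an oxygen, a second methylene, and then C9. C9 is doubly bonded to C3, and C3 carries the second methoxy group. You have a diene and an alkene in one molecule, tied by a three-atom link, and the step is an intramolecular Diels-Alder reaction: the two ends of the diene, C1 and C4, bond to the two ends of the alkene, C3 and C9.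

What do you get? A six-membered ring runs through C7, C8, C1, C3, C9 and C4. The link closes a second ring, five-membered, made of C4, C9, the two methylenes and the oxygen. The two rings share the C4-C9 bond. C1 is now a ring methylene between C8 and C3. The methoxy group on C3 stands on a saturated ring carbon, and the methoxy group on C7 stands on the ring's double bond. C3, C9 and C4 are the three stereocentres of the product as drawn.

No structure was relaxed in a solvent: each number there rests on single points at the gas-phase geometries and is set against the gas phase; energies are electronic, at B3LYP-D3(BJ)/def2-SVP, the barrier counted from the minimum at the reactant end of the path; 0.5 kcal/mol or less counts as about the same. In the calculation the trans saddle point of this step has a barrier of 27.7 kcal/mol in the gas phase. In the conductor-like model acetonitrile lowers the barrier by 0.4 kcal/mol and toluene lowers it by 0.2 kcal/mol: both count as about the same as in the gas phase. In SMD acetonitrile lowers the barrier by 0.6 kcal/mol and toluene lowers it by 0.2 kcal/mol: the second counts as about the same as in the gas phase. For each solvent the two continuum models, the conductor-like one and SMD, give barriers within 0.5 kcal/mol of each other. Charges are IAO charges. The labelled atoms are C1, C8, C7 and C4 of the diene and C3 and C9 of the alkene: at them C1-C3 and C4-C9 form, C7-C4, C1-C8 and C3-C9 drop to single bonds, and C8-C7 rises to a double bond. Signs aside, the labelled atoms bear 0.12 e less charge at the transition state than at the reactant end of the path. Take 100 steps computed alike whose labelled atoms bear over 0.10 e less charge, signs aside, at the transition state: acetonitrile in the conductor-like model lowers the barrier in 30 of them, leaves it about the same in 35 and raises it in 35; this step is among the 35 with about the same barrier; in SMD acetonitrile lowers this step's barrier.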